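Let us begin with what is drawn on the board. On one side stands `CC[C:7]#[N+:6][CH2-:4]`: a formal negative charge on the methylene carbon C4, a formal positive charge on N6, and a triple bond from N6 to C7, which carries the ethyl group. C4 carries two hydrogens and no substituent. On the other side stands `CCS[CH:3]=[CH2:1]`, with a double bond between C1 and C3. C3 carries one hydrogen and the ethylthio group, bound through sulfur, and C1 is a bare methylene end. So each partner brings one bare end and one substituted end: C4 and C1 are bare, C7 and C3 are substituted.

That gives us a fork, with two ways to join the ends. On the substituted carbon at unsubstituted carbon path, C7 bonds to C1 and C4 bonds to C3: `CC[C:7]#[N+:6][CH2-:4].CCS[CH:3]=[CH2:1]>>CCS[C@@H:3]1[CH2:4][N:6]=[C:7](CC)[CH2:1]1`. On the substituted carbon at substituted carbon path, C7 bonds to C3 and C4 bonds to C1: `CC[C:7]#[N+:6][CH2-:4].CCS[CH:3]=[CH2:1]>>CCS[C@H:3]1[C:7](CC)=[N:6][CH2:4][CH2:1]1`. Each path forms two new bonds, and in each C1-C3 drops to a single bond and N6-C7 drops to a double bond. The products, `CCS[C@@H]1CN=C(CC)C1` and `CCS[C@@H]1CCN=C1CC`, each hold a five-membered ring with the nitrogen in it. In the one, the carbon with the ethylthio group stands between two methylene carbons. In the other, it stands next to the carbon of the carbon-nitrogen double bond.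

What would one expect from the structures alone? The forecaster reasoned that the sulfur lone pair would push electron density onto C1. It reasoned that the filled orbital of the alkene would have its large coefficient there, and that the empty orbital of the other partner would be concentrated on C7. The forecaster argued that C7 should pair with C1 and C4 with C3. It argued as well that the rival pairing would bring two substituted carbons together, and that this would count against it. The forecaster expected that the substituted carbon at unsubstituted carbon path would have the lower barrier.

Before we write any energy down, we fix the convention: energies are given in electronic energy at ωB97M-V/def2-TZVP//B3LYP-D3(BJ)/def2-SVP in the gas phase, unless something else is named, and a barrier is counted from the separated molecules. The blind forecast that the substituted carbon at unsubstituted carbon path would have the lower barrier does not hold: the barrier in electronic energy above the separated molecules at ωB97M-V/def2-TZVP//B3LYP-D3(BJ)/def2-SVP in the gas phase on the substituted carbon at unsubstituted carbon path, 4.3 kcal/mol, and that on the substituted carbon at substituted carbon path, 4.0 kcal/mol, are about the same.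

Now we walk each path to its transition state. We need one more convention for that walk: bond orders are Wiberg bond orders in the IAO basis and charges are IAO charges, at B3LYP-D3(BJ)/def2-SVP. We begin with the pairing that joins the ethyl-bearing carbon to the bare alkene end. C7-C1 stands at 25% of its change in bond order at the transition state of the substituted carbon at unsubstituted carbon path, and C4-C3 stands at 20% of its change in bond order. C7-C1 and C4-C3 are about equally far along at the transition state of the substituted carbon at unsubstituted carbon path. Next comes the pairing that joins the ethyl-bearing carbon to the carbon with sulfur on it. C7-C3 stands at 21% of its change in bond order at the transition state of the substituted carbon at substituted carbon path, and C4-C1 stands at 24% of its change in bond order. C4-C1 and C7-C3 are about equally far along at the transition state of the substituted carbon at substituted carbon path. The transition state is early in both paths.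

We return to the two barriers and set one beside the other. The barrier in electronic energy above the separated molecules at ωB97M-V/def2-TZVP//B3LYP-D3(BJ)/def2-SVP in the gas phase of the substituted carbon at substituted carbon path and that of the substituted carbon at unsubstituted carbon path lie 0.3 kcal/mol apart, which counts as about the same. The substituted carbon at substituted carbon path and the substituted carbon at unsubstituted carbon path lie too close to name a winner.

What about the two alkene carbons at the transition state? Where C1 is tied to C7, the calculation has a charge of -0.28 e on C1 at the transition state of the substituted carbon at unsubstituted carbon path and a charge of -0.29 e on C3. Where C3 is tied to C7, the optimised structure has a charge of -0.26 e on C3 at the transition state of the substituted carbon at substituted carbon path and a charge of -0.31 e on C1. The remaining two reacting carbons complete the set: the two paths are about the same in the charge on C7 and the charge on C4, all at the transition state.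

Now the other end of each path, the two rings we drew at the start. The reaction energy in electronic energy between the separate, relaxed molecules of the two sides at ωB97M-V/def2-TZVP//B3LYP-D3(BJ)/def2-SVP in the gas phase on the substituted carbon at unsubstituted carbon path, -77.1 kcal/mol, and that on the substituted carbon at substituted carbon path, -77.5 kcal/mol, are about the same. We finish by turning back to the barriers: the barrier in electronic energy above the separated molecules at B3LYP-D3(BJ)/def2-SVP in the gas phase on the substituted carbon at unsubstituted carbon path, 1.9 kcal/mol, and that on the substituted carbon at substituted carbon path, 1.3 kcal/mol, are about the same.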